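Notes to self: furan plus aldehyde, two members. The ethyl member as drawn: `CC[c:3]1o[cH:2][cH:4][cH:5]1.FC(F)C[CH:8]=[O:9]>>CC[C@:3]12O[C@H:2]([CH:4]=[CH:5]1)[C@@H:8](CC(F)F)[O:9]2`. The furan `CC[c:3]1[cH:5][cH:4][cH:2]o1` has its ethyl group on C3, one of the two ring carbons bonded to the ring oxygen. C3 is a reacting atom: it picks up O9 of the aldehyde `[O:9]=[CH:8]CC(F)F`. The other such ring carbon, C2, bears only a hydrogen and picks up C8, the carbonyl carbon. Two bonds form, C2-C8 and C3-O9, and a bridged bicycle comes out. The acetamido member, `CC(=O)N[c:3]1[cH:5][cH:4][cH:2]o1`, has an acetamido group on that same C3, joined through its nitrogen, and the aldehyde is unchanged. The one change sits directly on an atom that takes up a new bond.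

The forecaster reasoned that the carbon-carbon bond would form ahead of the carbon-oxygen bond, with positive charge gathering at C3. The forecaster expected the lone pair on the amide nitrogen to spread into that centre. An ethyl group would stabilise the same centre far less. The forecaster concluded that the acetamido member would have the lower barrier by a clear gap.

For the energies, unless something else is named, an energy here is an electronic energy at ωB97M-V/def2-TZVP on geometries from B3LYP-D3(BJ)/def2-SVP in the gas phase and a barrier is counted from the separated molecules. The blind forecast that the acetamido member would have the lower barrier holds: the barrier in electronic energy above the separated molecules at ωB97M-V/def2-TZVP//B3LYP-D3(BJ)/def2-SVP in the gas phase for the acetamido member, 16.2 kcal/mol, is lower than that for the ethyl member, 19.4 kcal/mol. On the size of the gap, the blind forecast of 4.0 kcal/mol for the gap by which the acetamido member would lie below the other, both barriers taken in electronic energy above the separated molecules at ωB97M-V/def2-TZVP//B3LYP-D3(BJ)/def2-SVP in the gas phase, came out 0.8 kcal/mol too large, which counts as a hit. Member against member, the barrier in electronic energy above the separated molecules at ωB97M-V/def2-TZVP//B3LYP-D3(BJ)/def2-SVP in the gas phase of the acetamido member lies 3.2 kcal/mol below that of the ethyl member. For comparison, the barrier in electronic energy above the separated molecules at B3LYP-D3(BJ)/def2-SVP in the gas phase for the acetamido member, 14.7 kcal/mol, is lower than that for the ethyl member, 18.0 kcal/mol.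

Now the transition states. For what comes next, charges are IAO charges and bond orders are Wiberg bond orders in the IAO basis, at B3LYP-D3(BJ)/def2-SVP. The changed group sits on C3, and the new bond at C3 is C3-O9, the one to ask about next. C3-O9 at the transition state of the acetamido member, 2.16 Å, is longer than that bond at the transition state of the ethyl member, 2.07 Å. Then the new bond at the unsubstituted end: C2-C8 at the transition state of the ethyl member, 1.86 Å, is longer than that bond at the transition state of the acetamido member, 1.81 Å. Bond against bond inside each member, C2-C8 is further along than C3-O9 at the transition state of the ethyl member, and at the transition state of the acetamido member, C2-C8 is further along than C3-O9. On position along the path, the transition state is central in both members. Where the step ends: the reaction energy in electronic energy between the separate, relaxed molecules of the two sides at ωB97M-V/def2-TZVP//B3LYP-D3(BJ)/def2-SVP in the gas phase for the ethyl member, -4.0 kcal/mol, and that for the acetamido member, -4.5 kcal/mol, are about the same.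

Now the reacting atoms: the two members are about the same in the charge on C2 and the charge on C8, all at the transition state. At the atom bearing the group, the charge on C3 at the transition state of the acetamido member, 0.40 e, is more positive than that at the transition state of the ethyl member, 0.32 e. At the carbonyl oxygen, the charge on O9 at the transition state of the acetamido member, -0.57 e, is more negative than that at the transition state of the ethyl member, -0.52 e. Does the charge on O9 at the transition state go along with the barrier?

In this pair the lower barrier in electronic energy above the separated molecules at ωB97M-V/def2-TZVP//B3LYP-D3(BJ)/def2-SVP in the gas phase goes with the more negative charge on O9 at the transition state.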